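Reading the partners first. The diene `O=[N+]([O-])/[CH:1]=[CH:4]/[CH:5]=[CH2:8]` carries the nitro group on its end carbon C1, and its other end, C8, is a bare methylene. The dienophile `C/[CH:7]=[CH:9]/C=O` has a methyl group on C7 and a formyl group on C9. The two ends of the diene can meet the two carbons of C7-C9 in two ways.

In the ortho pairing, C8-C7 and C1-C9 form, as drawn in `O=[N+]([O-])/[CH:1]=[CH:4]/[CH:5]=[CH2:8].C/[CH:7]=[CH:9]/C=O>>C[C@H:7]1[CH2:8][CH:5]=[CH:4][C@@H:1]([N+](=O)[O-])[C@@H:9]1C=O`: the new six-membered ring has the nitro and formyl groups on adjacent carbons. In the meta pairing, C8-C9 and C1-C7 form, as drawn in `O=[N+]([O-])/[CH:1]=[CH:4]/[CH:5]=[CH2:8].C/[CH:7]=[CH:9]/C=O>>C[C@H:7]1[C@@H:1]([N+](=O)[O-])[CH:4]=[CH:5][CH2:8][C@@H:9]1C=O`: the new ring has C7, with its methyl group, between C1 and C9. Either way C5-C4 gains double-bond character, and C1-C4, C5-C8 and C7-C9 drop to single bonds. Each pairing comes in an endo and an exo form, named by where the formyl group points: towards the diene's two inner carbons for endo, away from them for exo. That gives four paths from one pair of molecules: exo ortho, exo meta, endo meta and endo ortho.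

The forecaster reasoned that the nitro group on C1 would put the largest frontier coefficients on the remote end, C8. It reasoned that the formyl and methyl groups would both favour the larger coefficient on C7. The forecaster expected that the best orbital pairing would join C8 to C7 and C1 to C9. It thought that the meta paths would pair mismatched ends and lie above the ortho paths. The forecaster argued that each exo path would sit above its endo partner. It judged that the regiochemical penalty would outweigh the endo-exo difference, and that the exo ortho path would stay below the endo meta path.

The setting, unless another is named: electronic energy, ωB97M-V/def2-TZVP//B3LYP-D3(BJ)/def2-SVP, the gas phase, with a barrier measured from the separated molecules. The blind forecast that the barriers would rise in the order the endo ortho path, the exo ortho path, the endo meta path and the exo meta path stays open: the calculation does not settle it: in rising order of the barrier in electronic energy above the separated molecules at ωB97M-V/def2-TZVP//B3LYP-D3(BJ)/def2-SVP in the gas phase: the endo ortho path, 18.2 kcal/mol, and the exo meta path, 18.5 kcal/mol, and the endo meta path, 18.6 kcal/mol, and the exo ortho path, 18.9 kcal/mol, about the same.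

Now the saddle points, each with a ring of six reacting atoms. The bond orders are of Wiberg's kind, in the IAO basis, at B3LYP-D3(BJ)/def2-SVP.

The exo ortho saddle point shows 2.09 Å for C8-C7 and 2.43 Å for C1-C9 at the transition state of the exo ortho path. In bond order, C8-C7 has made 44% of its change in bond order, and C1-C9 has made 26% of its change in bond order.

The endo ortho saddle point has 2.07 Å for C8-C7 and 2.45 Å for C1-C9 at the transition state of the endo ortho path. Its new bonds stand like this: C8-C7 has made 47% of its change in bond order, and C1-C9 has made 24% of its change in bond order.

Over to the meta pairing, where the exo form shows 2.35 Å for C8-C9 and 2.15 Å for C1-C7 at the transition state of the exo meta path. Here C8-C9 has made 32% of its change in bond order, and C1-C7 has made 40% of its change in bond order.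

The endo form of that pairing has 2.32 Å for C8-C9 and 2.18 Å for C1-C7 at the transition state of the endo meta path. For its two new bonds, C8-C9 has made 32% of its change in bond order, and C1-C7 has made 40% of its change in bond order.

Back to the energies. The four paths span a range of 0.7 kcal/mol between the lowest and the highest value of the barrier in electronic energy above the separated molecules at ωB97M-V/def2-TZVP//B3LYP-D3(BJ)/def2-SVP in the gas phase in the series. For the two paths at the start of the list, the barrier in electronic energy above the separated molecules at ωB97M-V/def2-TZVP//B3LYP-D3(BJ)/def2-SVP in the gas phase of the endo ortho path and that of the exo meta path lie 0.3 kcal/mol apart, which counts as about the same. The endo ortho path and the exo meta path lie too close to name a winner.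

What sets the saddle points apart? Taking all of them at once, the transition state is early in all four paths. Within the ortho pairing, at the transition state of the exo ortho path, C8-C7 is further along than C1-C9, and at the transition state of the endo ortho path, C1-C9 is less advanced than C8-C7.

Last, the same four saddle points with the energy taken from the geometry method. The exo ortho path has an 11.7 kcal/mol barrier in electronic energy above the separated molecules at B3LYP-D3(BJ)/def2-SVP in the gas phase on the exo ortho path. The exo meta path comes to an 11.2 kcal/mol barrier in electronic energy above the separated molecules at B3LYP-D3(BJ)/def2-SVP in the gas phase on the exo meta path. The endo meta path shows an 11.1 kcal/mol barrier in electronic energy above the separated molecules at B3LYP-D3(BJ)/def2-SVP in the gas phase on the endo meta path. The endo ortho path has an 11.1 kcal/mol barrier in electronic energy above the separated molecules at B3LYP-D3(BJ)/def2-SVP in the gas phase on the endo ortho path.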